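`C[Si](C)(C)[CH:6]=[N+:7]=[N-:5].FC(F)(F)[C:3]#[CH:1]`

A trimethylsilyl group and one hydrogen sit on C6, the carbon end of the diazo compound `C[Si](C)(C)[CH:6]=[N+:7]=[N-:5]`. C6 is doubly bonded to N7, which carries a formal positive charge, and N7 is doubly bonded to the terminal N5, which carries a formal negative charge. The partner `FC(F)(F)[C:3]#[CH:1]` has a trifluoromethyl group on the alkyne carbon C3, and the other alkyne carbon, C1, bears a hydrogen. The step as drawn is `C[Si](C)(C)[CH:6]=[N+:7]=[N-:5].FC(F)(F)[C:3]#[CH:1]>>C[Si](C)(C)[C@@H:6]1[N:7]=[N:5][CH:1]=[C:3]1C(F)(F)F`. As drawn, from left to right, this step is a 1,3-dipolar cycloaddition of a diazo compound to an alkyne.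

Two bonds form, and each joins an end of the diazo unit to an alkyne carbon. The new bond C6-C3 links the carbon that bears silicon to the carbon that bears the trifluoromethyl group. The new bond N5-C1 links the terminal nitrogen to the alkyne carbon that bears hydrogen. The bond C6-N7 drops to a single bond, and the triple bond C3-C1 becomes a double bond. The structures show a double bond between N7 and N5 on each side of the arrow, and the formal charges on these two atoms are absent from the drawn product. At the saddle point, the reacting atoms C6, N7, N5, C1 and C3 form a ring of five atoms. The product `C[Si](C)(C)[C@@H:6]1[N:7]=[N:5][CH:1]=[C:3]1C(F)(F)F` has a new five-membered ring, in which C6 is a stereocentre bearing the trimethylsilyl group and one hydrogen, C3 bears the trifluoromethyl group, and C1 bears its hydrogen.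

The geometries come from B3LYP-D3(BJ)/def2-SVP; the barriers, electronic energies in the gas phase, count from the separated molecules. The barrier of this step: 12.3 kcal/mol at M06-2X/def2-TZVP; 11.0 kcal/mol at ωB97M-V/def2-TZVP; the move, -1.3 kcal/mol. Eight of ten of the 226 steps of its class computed alike show a move between -2.4 kcal/mol and -1.4 kcal/mol, with a median of -1.9 kcal/mol: this step lies over the upper end of that span. Add the class's median to a barrier at M06-2X/def2-TZVP: in eight of ten or more of these steps the sum lay within 0.5 kcal/mol of the barrier at ωB97M-V/def2-TZVP; on a next step of the class allow for as much. For this step the sum did not come within the allowance: 10.4 kcal/mol, 0.6 kcal/mol from its barrier at ωB97M-V/def2-TZVP.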